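Right, let us look at the board and start with what is drawn. In `CS[C:2](=[S:8])[O:5][C@@H:6](CC#N)[CH3:1]`, C6 carries O5, a cyanomethyl group and the methyl carbon C1, and H1 sits on that methyl. O5 leads on to C2, which holds the thiocarbonyl sulfur S8 and a methylthio group. The whole change on the board is `CS[C:2](=[S:8])[O:5][C@@H:6](CC#N)[CH3:1]>>CS[C:2]([SH:8])=[O:5].N#CC[CH:6]=[CH2:1]`. The step drawn here, read from left to right, is a Chugaev elimination.

We can read the bookkeeping straight off the drawing. H1-S8 forms, H1-C1 breaks and C6-O5 breaks. C1-C6 rises to a double bond, O5-C2 rises to a double bond, and C2-S8 drops to a single bond. At the transition state the reacting atoms form a ring of six atoms.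

How high should this be? The forecaster reasoned that the large and soft sulfur should pick up the hydrogen more easily than the oxygen of a corresponding ester would. It concluded that the barrier should sit toward the lower end for ester pyrolysis. The new terminal double bond should gain no extra stabilization from substitution. The forecaster judged the cyanomethyl group to be insulated from the forming alkene and expected little electronic influence from it. And the energy balance? The forecaster argued that the new carbonyl should largely compensate for the weaker sulfur-hydrogen bond. It expected the products to lie below the reactant.

Now we need numbers. The level is ωB97M-V/def2-TZVP//B3LYP-D3(BJ)/def2-SVP in the gas phase and the energies are given in electronic energy, unless something else is named; a barrier is counted from the reactant at its lowest located minimum. The calculation finds a 46.0 kcal/mol barrier in electronic energy above the reactant at its lowest located minimum at ωB97M-V/def2-TZVP//B3LYP-D3(BJ)/def2-SVP in the gas phase. On the height of this climb, the blind forecast of 34.0 kcal/mol for the barrier in electronic energy above the reactant at its lowest located minimum at ωB97M-V/def2-TZVP//B3LYP-D3(BJ)/def2-SVP in the gas phase was 12.0 kcal/mol too low.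

That is the bare electronic energy, and we can walk from it through the other kinds. Zero-point energy is the vibrational energy that a molecule keeps even at its lowest vibrational level. With that term in place we write down a 41.6 kcal/mol barrier in electronic energy with zero-point energy above the reactant at its lowest located minimum at ωB97M-V/def2-TZVP//B3LYP-D3(BJ)/def2-SVP in the gas phase. Enthalpy comes next, with a 41.5 kcal/mol barrier in enthalpy above the reactant at its lowest located minimum at ωB97M-V/def2-TZVP//B3LYP-D3(BJ)/def2-SVP in the gas phase. Then we reach a 41.0 kcal/mol barrier in free energy (harmonic, 1 atm) above the reactant at its lowest located minimum at ωB97M-V/def2-TZVP//B3LYP-D3(BJ)/def2-SVP in the gas phase. Giving the low modes their own treatment brings us to a 41.5 kcal/mol barrier in free energy (low modes after Grimme, 1 atm) above the reactant at its lowest located minimum at ωB97M-V/def2-TZVP//B3LYP-D3(BJ)/def2-SVP in the gas phase. The standard state is our remaining switch, and here we note a 41.0 kcal/mol barrier in free energy (harmonic, 1 M) above the reactant at its lowest located minimum at ωB97M-V/def2-TZVP//B3LYP-D3(BJ)/def2-SVP in the gas phase. The same switch with the treated low modes gives a 41.5 kcal/mol barrier in free energy (low modes after Grimme, 1 M) above the reactant at its lowest located minimum at ωB97M-V/def2-TZVP//B3LYP-D3(BJ)/def2-SVP in the gas phase.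

From where do we count? So far every barrier has used one zero. The other starting point gives a 40.0 kcal/mol barrier in electronic energy above the minimum at the reactant end of the path at ωB97M-V/def2-TZVP//B3LYP-D3(BJ)/def2-SVP in the gas phase.

Last, where does the step lead? The path has a reaction energy of 5.4 kcal/mol in electronic energy between the minima at the two ends of the path at ωB97M-V/def2-TZVP//B3LYP-D3(BJ)/def2-SVP in the gas phase. We also have a reaction energy of 5.5 kcal/mol in electronic energy between the minima at the two ends of the path at B3LYP-D3(BJ)/def2-SVP in the gas phase. The separated molecules show a reaction energy of 15.9 kcal/mol in electronic energy between the separate, relaxed molecules of the two sides at ωB97M-V/def2-TZVP//B3LYP-D3(BJ)/def2-SVP in the gas phase. The blind forecast of -3.0 kcal/mol for the reaction energy in electronic energy between the separate, relaxed molecules of the two sides at ωB97M-V/def2-TZVP//B3LYP-D3(BJ)/def2-SVP in the gas phase was 18.9 kcal/mol too low.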